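`C[CH:2]=[N+:3]=[N-:9].Clc1cccc(C[C:8]#[CH:6])c1`

A methyl group and one hydrogen sit on C2 of the diazo compound `C[CH:2]=[N+:3]=[N-:9]`, while a methylene group sits on C8 of the alkyne `Clc1cccc(C[C:8]#[CH:6])c1`, linking it to a benzene ring with chlorine meta to that methylene; the neighbouring C6 bears one hydrogen, and the product is `C[C@@H:2]1[N:3]=[N:9][CH:6]=[C:8]1Cc1cccc(Cl)c1`. As drawn, from left to right, this step is a 1,3-dipolar cycloaddition of a diazo compound to an alkyne. In the diazo compound, C2 is double-bonded to N3, which carries the formal positive charge, and N3 is double-bonded to the terminal N9, which carries the formal negative charge. C8 and C6 are joined by a triple bond. Two bonds form: C2-C8 joins the diazo carbon to the substituted alkyne carbon, and N9-C6 joins the terminal nitrogen to the alkyne carbon bearing hydrogen. C2-N3 drops to a single bond, and C8-C6 drops to a double bond. The product contains a five-membered ring, and neither of its nitrogen atoms carries a formal charge. C2 becomes a saturated stereocentre, drawn with a single configuration. Every barrier is taken from the separated molecules; no structure was relaxed in a solvent model: each such model acts on the gas-phase geometries as they are; all barriers rest on electronic energies from B3LYP-D3(BJ)/def2-SVP. This step has a barrier of 10.5 kcal/mol in the gas phase and one of 11.4 kcal/mol in a conductor-like polarizable continuum model of toluene, a shift of +0.9 kcal/mol with the change of medium. Among the steps counted for the class, 739 in all, eight of ten shifts lie from +0.1 kcal/mol to +1.7 kcal/mol, around a median of +1.0 kcal/mol; this step belongs to those counted and lies within that span. As for a further step of this class, the barrier in the conductor-like model of toluene is estimated as the one in the gas phase plus 1.0 kcal/mol; the margin that goes with the estimate is 0.9 kcal/mol (so far does the span reach from its median); no error of a continuum model is in that margin, only the spread of the shift; more than half of the median shift is margin here (0.9 kcal/mol of 1.0 kcal/mol): the direction carries to a further step, the size much less so. With this step's own numbers the rule reads 10.5 kcal/mol plus 1.0 kcal/mol, or 11.5 kcal/mol; computed in the conductor-like model of toluene, the barrier is 11.4 kcal/mol, and that leaves 0.1 kcal/mol, inside the margin; the barrier in the gas phase, left as it is, lies 0.9 kcal/mol from the value computed in the conductor-like model of toluene.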